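`C[N+:8](=[CH2:1])[N-:2]C(=O)C(F)(F)F.CO[CH:4]=[CH2:7]`

Two bonds have to be made, C1-C4 and N2-C7, and we write them on the board inside the whole reaction: `C[N+:8](=[CH2:1])[N-:2]C(=O)C(F)(F)F.CO[CH:4]=[CH2:7]>>CO[C@@H:4]1[CH2:1][N:8](C)[N:2](C(=O)C(F)(F)F)[CH2:7]1`. No bond breaks outright. C1-N8 drops to a single bond, and C4-C7 drops to a single bond. On the left, N8 carries the positive formal charge, a methyl group and the double bond to the methylene end C1. N2 carries the negative formal charge and a carbonyl group that bears the trifluoromethyl group. In the partner, C4 bears the methoxy group and C7 is a methylene end. The product as drawn holds a five-membered ring, running C4, C1, N8, N2, C7. As drawn, from left to right, this step is a 1,3-dipolar cycloaddition of an azomethine imine to an alkene.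

The calculation locates an exo saddle point at B3LYP-D3(BJ)/def2-SVP, and the minima on both sides come from that level too. Every other level we look at here is a single point on those structures. How high does this saddle point stand, and how far does that number differ from level to level? Unless something else is named, barriers are counted from the separated molecules and given in electronic energy, in the gas phase, at B3LYP-D3(BJ)/def2-SVP.

Let us take the shifts before the barriers, and the basis set before anything else. Changing the basis set alone, from B3LYP-D3(BJ)/def2-SVP to B3LYP-D3(BJ)/6-31G(d)//B3LYP-D3(BJ)/def2-SVP the barrier, counted from the separated molecules, moves by 0.6 kcal/mol: the two values count as about the same; both barriers are in electronic energy in the gas phase. Three levels remain, each with another functional and another basis set. We begin with the second functional on our list: from B3LYP-D3(BJ)/def2-SVP to M06-2X/def2-TZVP//B3LYP-D3(BJ)/def2-SVP the barrier, counted from the separated molecules, rises by 7.0 kcal/mol; both barriers are in electronic energy in the gas phase. The third one comes next: from B3LYP-D3(BJ)/def2-SVP to ωB97M-V/def2-TZVP//B3LYP-D3(BJ)/def2-SVP the barrier, counted from the separated molecules, rises by 6.7 kcal/mol; both barriers are in electronic energy in the gas phase. We close the list with the fourth: from B3LYP-D3(BJ)/def2-SVP to ωB97X-D/6-311+G(d,p)//B3LYP-D3(BJ)/def2-SVP the barrier, counted from the separated molecules, rises by 5.5 kcal/mol; both barriers are in electronic energy in the gas phase.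

Now we write the barriers themselves on the board, level by level, in the order we have just used. Keeping the structures of the saddle point and of the minima on both sides as B3LYP-D3(BJ)/def2-SVP gave them, the barrier in electronic energy above the separated molecules in the gas phase is 10.8 kcal/mol at B3LYP-D3(BJ)/def2-SVP, 10.2 kcal/mol at B3LYP-D3(BJ)/6-31G(d), 17.8 kcal/mol at M06-2X/def2-TZVP, 17.5 kcal/mol at ωB97M-V/def2-TZVP and 16.3 kcal/mol at ωB97X-D/6-311+G(d,p).

That leaves the other end of the path, where the ring of the product stands closed. What energy does each level assign to the whole step? We begin at the level of the geometry, with a reaction energy of -41.8 kcal/mol at B3LYP-D3(BJ)/def2-SVP in the gas phase, in electronic energy, between the separate, relaxed molecules of the two sides. Changing the basis set alone, we write down a reaction energy of -42.3 kcal/mol at B3LYP-D3(BJ)/6-31G(d)//B3LYP-D3(BJ)/def2-SVP in the gas phase, in electronic energy, between the separate, relaxed molecules of the two sides. The second functional on our list brings a reaction energy of -40.3 kcal/mol at M06-2X/def2-TZVP//B3LYP-D3(BJ)/def2-SVP in the gas phase, in electronic energy, between the separate, relaxed molecules of the two sides. The remaining two entries on the board are a reaction energy of -43.1 kcal/mol at ωB97M-V/def2-TZVP//B3LYP-D3(BJ)/def2-SVP in the gas phase, in electronic energy, between the separate, relaxed molecules of the two sides and a reaction energy of -43.5 kcal/mol at ωB97X-D/6-311+G(d,p)//B3LYP-D3(BJ)/def2-SVP in the gas phase, in electronic energy, between the separate, relaxed molecules of the two sides.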